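`N/[N:5]=[C:2](N)\[C:6](N)=[CH:1]\O`

An amino group sits on each of N5, C2 and C6, and C1 carries a hydroxyl group and one hydrogen, in the step `N/[N:5]=[C:2](N)\[C:6](N)=[CH:1]\O>>N[N:5]1[C@H:1](O)[C:6](N)=[C:2]1N`. Its class: steps of two public data sets, computed anew, in which bonds between the same elements form, break and change their order in the same pattern.

What is the reactant? It is an open molecule in which the four reacting atoms lie in a chain, in the order N5, C2, C6, C1. C2-N5 is drawn as a double bond, C6-C1 is drawn as a double bond, and C2-C6 is the single bond that joins them. N5 holds no hydrogen, and its amino group is attached through a nitrogen-nitrogen single bond. C2 and C6 hold no hydrogen either, and C1 is the one reacting atom that does.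

Which atoms meet? The two ends of the chain, C1 and N5, are the atoms that meet. The bond C1-N5 forms between them, and at the saddle point the reacting atoms form a ring of four atoms.

What becomes of the three bonds along the chain? In the same step C6-C1 drops to a single bond, C2-N5 drops to a single bond, and C2-C6 rises to a double bond. No bond breaks, and no hydrogen changes its place.

What is new in the product? It is a four-membered ring of one nitrogen and three carbons, closed by C1-N5, with the double bond C2-C6 inside the ring. N5 now bears its amino group, C1 and C2, all through single bonds. C1 now bears four different substituents: the hydroxyl group, the hydrogen, N5 and C6.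

Gas phase, electronic energies, barriers from the minimum at the reactant end of the path; the geometries come from B3LYP-D3(BJ)/def2-SVP. The barrier of this step: 55.5 kcal/mol at M06-2X/def2-TZVP; 53.6 kcal/mol at ωB97M-V/def2-TZVP; the move, -1.9 kcal/mol. Eight of ten of the 261 steps of its class computed alike show a move between -2.2 kcal/mol and -1.2 kcal/mol, with a median of -1.6 kcal/mol: this step lies inside that span. Add the class's median to a barrier at M06-2X/def2-TZVP: in eight of ten or more of these steps the sum lay within 0.6 kcal/mol of the barrier at ωB97M-V/def2-TZVP; on a next step of the class allow for as much. For this step too the sum came within the allowance: 53.9 kcal/mol, 0.3 kcal/mol from its barrier at ωB97M-V/def2-TZVP; with nothing added the two barriers lie 1.9 kcal/mol apart; this step is itself among the 261 steps counted.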